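Which bonds have to be made and broken, label by label, in `N#CC[N:2]=[N+:3]=[N-:9].COC(OC)[CH:8]=[CH2:5]>>COC(OC)[C@H:8]1[N:2](CC#N)[N:3]=[N:9][CH2:5]1`? The step drawn here, read from left to right, is a 1,3-dipolar cycloaddition of an azide to an alkene.

Two new bonds have to be made: N2-C8 and N9-C5. Nothing comes off either molecule, and every atom of the azide `N#CC[N:2]=[N+:3]=[N-:9]` and of the alkene `[CH2:5]=[CH:8]C(OC)OC` is still there in the product `COC(OC)[C@@H:8]1[CH2:5][N:9]=[N:3][N:2]1CC#N`. The new bonds are paid for inside the two molecules. N2-N3 drops to a single bond, and C8-C5 drops to a single bond. N3-N9 is drawn double on both sides of the arrow.

Now for what each reacting atom carries. On the azide, N2 bears a methylene group, and that methylene bears a cyano group. N3 stands between N2 and N9, has a formal positive charge as drawn, and bears no substituent. N9 is the free end of the azide, with a formal negative charge as drawn and no substituent. On the alkene, C5 is a plain methylene end with two hydrogens. C8 bears one hydrogen and the dimethyl acetal group, a carbon with two methoxy groups and a hydrogen of its own.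

The pairing as drawn joins the substituted nitrogen to the substituted alkene carbon, and the bare nitrogen end to the methylene end. The product is a triazoline with no formal charges, and its ring, as drawn, has five members: three nitrogens in a row and two carbons. In that product N2 has three single bonds, to N3, to C8 and to the methylene of the cyano-bearing arm. C8 is a ring carbon with the acetal group and one hydrogen, and it is drawn with a defined configuration. C5 is a ring methylene between C8 and N9.

At the transition state, N2, N3, N9, C5 and C8 form a ring of five atoms. How far have N2-C8 and N9-C5 come at that saddle point?

At B3LYP-D3(BJ)/def2-SVP in the gas phase: electronic energies, counted from the complex of the two partners; a bond's progress is the share made of its change in Wiberg bond order between the path's two ends. The step has a barrier of 15.7 kcal/mol and a reaction energy of -27.5 kcal/mol. At the saddle point N2-C8 measures 2.18 Å (bond order 0.30) and N9-C5 measures 2.16 Å (bond order 0.35). The 434 steps of its class, computed alike, have a median of 35% for how far the two forming bonds have come at the saddle point, and eight of ten lie between 26% and 39%; here it is 33% on the mean: this step lies inside that span. Halved at the median of their reaction energies, -21.0 kcal/mol, these steps show a median of 34% at the saddle points of the more downhill half and of 37% in the other half: in this class the bonds have come less far at the saddle points of the more downhill steps; this step is of the more downhill half. The 87 classes computed alike, cut in three by their median reaction energies: in the most downhill third (-107.9 kcal/mol to -31.5 kcal/mol) the classes' saddle points lie at a median of 27%, in the middle third at 39%, in the third at the uphill end (-9.5 kcal/mol to +39.7 kcal/mol) at 51%; this step's class, at -21.0 kcal/mol, is of the middle third; for related steps textbooks know this direction, the more downhill the earlier the saddle point, as the Hammond postulate. A next step of this step's class has 9 points to allow for around the class's median: eight of ten or more of its steps keep within that; less far the more downhill that next step is.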